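`COc1cccc([C:2](=[O:8])[C:3](C)(C)[C:6](=[O:4])[O-:5])c1`

The reactant has a crowded centre of attention at C3, a quaternary carbon with four carbon neighbours: two methyl groups, the carboxylate carbon C6 and the carbonyl carbon C2. On C6 stand O4 and O5, and the formal negative charge of the molecule is drawn on O5. C2 carries the carbonyl oxygen O8 and a benzene ring, and that ring holds a methoxy group in the meta position to the link with C2. C6 and C2 are both bonded to C3, so the bond that is to break lies directly beside the carbonyl group.

The step as drawn is `COc1cccc([C:2](=[O:8])[C:3](C)(C)[C:6](=[O:4])[O-:5])c1>>COc1cccc([C:2]([O-:8])=[C:3](C)C)c1.[C:6](=[O:4])=[O:5]`. The step drawn here, read from left to right, is a loss of carbon dioxide from a beta-keto carboxylate.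

Reading the two sides against each other, C6-C3 breaks. C3-C2 rises to a double bond, C2-O8 drops to a single bond, and O5-C6 rises to a double bond. On the right of the arrow, the formal negative charge is drawn on O8, C3 still holds its two methyl groups, and C6 stands apart with O4 and O5 as carbon dioxide. The ring and its methoxy group are drawn alike on both sides.

Lengths and energies lie beyond the drawing and come from the calculation. As to the bonds, charges are IAO charges and bond orders are Wiberg bond orders in the IAO basis. As to the energies, the level is B3LYP-D3(BJ)/ma-def2-SVP (with p functions on hydrogen) in a conductor-like polarizable continuum model of water, the energies are given in electronic energy and a barrier is counted from the minimum at the reactant end of the path, unless something else is named; the geometries were optimised in that medium too. The path has a single stage.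

The bond to read along the path is C6-C3. 51% into the stretch of the path in which the bonds change, the electronic energy at B3LYP-D3(BJ)/ma-def2-SVP (with p functions on hydrogen) in a conductor-like polarizable continuum model of water stands at 17.3 kcal/mol above the minimum at the reactant end of the path; C6-C3 is 2.07 Å long (bond order 0.51). At what place on the path does C6-C3 pass the midpoint of its change? C6-C3 is half changed at 56% of the stretch of the path in which the bonds change.

Where does the transition state lie? The transition state lies at 92% of that stretch. How high does it stand? The calculation finds a 24.7 kcal/mol barrier at B3LYP-D3(BJ)/ma-def2-SVP (with p functions on hydrogen) in a conductor-like polarizable continuum model of water, in electronic energy, above the minimum at the reactant end of the path. Beside it stands a 26.2 kcal/mol barrier at ωB97M-V/def2-TZVP//B3LYP-D3(BJ)/ma-def2-SVP (with p functions on hydrogen) in a conductor-like polarizable continuum model of water, in electronic energy, above the minimum at the reactant end of the path. How far has the bond change come at this saddle point? Judged by how far the bond change has come at the transition state, 91% (under 40% early, over 60% late), the transition state is late; the per cent of the stretch says where it lies on the way, which is another measure.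

The atoms to look at once more are C6 and C3. 99% into the stretch of the path in which the bonds change, the electronic energy at B3LYP-D3(BJ)/ma-def2-SVP (with p functions on hydrogen) in a conductor-like polarizable continuum model of water stands at 24.6 kcal/mol above the minimum at the reactant end of the path; C6-C3 is 2.75 Å long (bond order 0.07). For the step as drawn, the computed path has a 24.1 kcal/mol reaction energy at B3LYP-D3(BJ)/ma-def2-SVP (with p functions on hydrogen) in a conductor-like polarizable continuum model of water, in electronic energy, between the minima at the two ends of the path.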